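I begin with the drawing, and here it is: `C[B@@H-:7](C1CCCC1)[N+:1](C)=[CH2:9]>>C[B:7](C1CCCC1)[N:1](C)[CH3:9]`. On the left, B7 carries a methyl group, a cyclopentyl ring and H7, and it is bonded to N1. That makes four neighbours on B7, and B7 has a negative formal charge. N1 carries a methyl group, B7 and a double bond to C9, and N1 has a positive formal charge. C9 is a methylene end with two hydrogens of its own. On the right, neither atom carries a formal charge. B7 is down to three neighbours: the methyl group, the ring and N1. N1 keeps its three neighbours, and C9 now holds three hydrogens, so N1 bears two methyl groups. I read off the bookkeeping. H7-C9 forms. B7-H7 breaks. C9-N1 drops to a single bond.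

The step drawn here, read from left to right, is a hydride shift from boron to carbon in the Lewis adduct of a borane and an imine. The step starts from the Lewis adduct of the borane and the imine, and the B-N bond stays; the saddle point and the path are computed here for that adduct alone, in the gas phase.

Now I ask what the barrier of this step is. One saddle point can carry several numbers, so which energy do I mean, and counted from where? How far does the figure move when only the level changes? I settle the convention now: what follows is electronic energy at ωB97M-V/def2-TZVP on geometries from B3LYP-D3(BJ)/def2-SVP in the gas phase, with each barrier counted from the minimum at the reactant end of the path, wherever nothing else is named. From the adduct, the climb to the saddle point comes out as a 28.9 kcal/mol barrier above the minimum at the reactant end of the path, in electronic energy at ωB97M-V/def2-TZVP//B3LYP-D3(BJ)/def2-SVP in the gas phase.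

That is my reference number. Next I hold the structures still and change the level alone. Level after level on the same structures (the saddle point and the minima on both sides, from B3LYP-D3(BJ)/def2-SVP), the barrier in electronic energy above the minimum at the reactant end of the path in the gas phase reads 29.5 kcal/mol at B3LYP-D3(BJ)/def2-SVP, 29.7 kcal/mol at B3LYP/6-31G(d), 29.6 kcal/mol at M06-2X/6-311+G(d,p), 27.6 kcal/mol at PBE0-D3(BJ)/def2-SVP and 28.9 kcal/mol at ωB97M-V/def2-TZVP.

I want each of these set against the level that produced the geometry, so I take them one at a time. In electronic energy in the gas phase, the change from B3LYP-D3(BJ)/def2-SVP to B3LYP/6-31G(d)//B3LYP-D3(BJ)/def2-SVP moves the barrier, counted from the minimum at the reactant end of the path, by 0.2 kcal/mol: the two values count as about the same. On to the next comparison: in electronic energy in the gas phase, the change from B3LYP-D3(BJ)/def2-SVP to M06-2X/6-311+G(d,p)//B3LYP-D3(BJ)/def2-SVP moves the barrier, counted from the minimum at the reactant end of the path, by 0.1 kcal/mol: the two values count as about the same. Then the last one: in electronic energy in the gas phase, the change from B3LYP-D3(BJ)/def2-SVP to PBE0-D3(BJ)/def2-SVP//B3LYP-D3(BJ)/def2-SVP lowers the barrier, counted from the minimum at the reactant end of the path, by 1.9 kcal/mol.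

That closes the question of the barrier. One thing remains open: where does the step lead once the former H7 sits on C9? The step ends at a reaction energy that comes to -33.1 kcal/mol between the minima at the two ends of the path, in electronic energy at ωB97M-V/def2-TZVP//B3LYP-D3(BJ)/def2-SVP in the gas phase. The path also shows a reaction energy that comes to -33.6 kcal/mol between the minima at the two ends of the path, in electronic energy at B3LYP-D3(BJ)/def2-SVP in the gas phase.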